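Let us put the two molecules side by side on the board. One is `Clc1ccc([CH:2]=[N+:1]=[N-:5])cc1`: C2 carries one hydrogen and the chlorophenyl ring, and it is joined to N1, which is joined to the terminal N5. As drawn, N1 bears the positive formal charge and N5 the negative one. The other is `CS[CH:4]=[CH2:9]`: C4 carries the methylthio group and one hydrogen, and C9 is a plain methylene end.

The product is `CS[C@H:4]1[N:5]=[N:1][C@H:2](c2ccc(Cl)cc2)[CH2:9]1`. Reading the labels across, we see that C2-C9 forms and N5-C4 forms. So the carbon with the aryl group joins the methylene end, and the terminal nitrogen joins the carbon that bears sulfur. Along the way C2-N1 drops to a single bond, and C9-C4 drops to a single bond as well. At the saddle point the reacting atoms N1, C2, C9, C4 and N5 form a ring of five atoms.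

We have one set of geometries for this step: the saddle point and the minima on both sides, each optimised at B3LYP-D3(BJ)/def2-SVP in the gas phase. The other levels are single points on those structures. What do we want to ask? How high is the barrier at the geometry's own level? What does each of the other levels give for it? How is the reaction energy described at each of them? And what is each shift against the geometry's own level?

Before any energy goes on the board, we fix our convention: the level is B3LYP-D3(BJ)/def2-SVP in the gas phase and the energies are given in electronic energy, unless something else is named; a barrier is counted from the separated molecules.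

For the barriers we take the levels one name after another, and on the geometries optimised at B3LYP-D3(BJ)/def2-SVP, the saddle point's and those of the minima on both sides, the barrier in electronic energy above the separated molecules in the gas phase comes to 11.8 kcal/mol at B3LYP-D3(BJ)/def2-SVP, 9.6 kcal/mol at B3LYP-D3(BJ)/6-31G(d), 17.4 kcal/mol at M06-2X/def2-TZVP and 11.1 kcal/mol at PBE0-D3(BJ)/def2-SVP.

Now the reaction energies, in the same order. At the geometry's own level we find a -29.5 kcal/mol reaction energy in electronic energy between the separate, relaxed molecules of the two sides at B3LYP-D3(BJ)/def2-SVP in the gas phase. With the other basis set the calculation returns a -34.0 kcal/mol reaction energy in electronic energy between the separate, relaxed molecules of the two sides at B3LYP-D3(BJ)/6-31G(d)//B3LYP-D3(BJ)/def2-SVP in the gas phase. Next on the board we write a -31.9 kcal/mol reaction energy in electronic energy between the separate, relaxed molecules of the two sides at M06-2X/def2-TZVP//B3LYP-D3(BJ)/def2-SVP in the gas phase. The fourth entry is a -37.6 kcal/mol reaction energy in electronic energy between the separate, relaxed molecules of the two sides at PBE0-D3(BJ)/def2-SVP//B3LYP-D3(BJ)/def2-SVP in the gas phase.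

That leaves the shifts of the barrier, again in that order. To begin, going from B3LYP-D3(BJ)/def2-SVP to B3LYP-D3(BJ)/6-31G(d)//B3LYP-D3(BJ)/def2-SVP, in electronic energy in the gas phase, lowers the barrier, counted from the separated molecules, by 2.1 kcal/mol. Then, going from B3LYP-D3(BJ)/def2-SVP to M06-2X/def2-TZVP//B3LYP-D3(BJ)/def2-SVP, in electronic energy in the gas phase, raises the barrier, counted from the separated molecules, by 5.6 kcal/mol. Finally, going from B3LYP-D3(BJ)/def2-SVP to PBE0-D3(BJ)/def2-SVP//B3LYP-D3(BJ)/def2-SVP, in electronic energy in the gas phase, moves the barrier, counted from the separated molecules, by 0.7 kcal/mol, which counts as about the same.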